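In `F[C:8](=[CH2:3])[CH:1]=[O:9].CCO[CH:2]=[CH2:5]>>CCO[C@H:2]1[O:9][CH:1]=[C:8](F)[CH2:3][CH2:5]1`, the bonds to be made are C3-C5 and O9-C2, and no atom leaves either molecule. As drawn, from left to right, this step is a hetero-Diels-Alder reaction of a heterodiene with an alkene. The heterodiene is `F[C:8](=[CH2:3])[CH:1]=[O:9]`, an aldehyde whose carbon C1 carries a hydrogen and a double bond to O9. C1 is joined by a single bond to C8, and C8 carries fluorine and a double bond to the methylene end C3. The four atoms O9, C1, C8 and C3 make up the chain that reacts, with O9 and C3 as its two ends. The alkene is `CCO[CH:2]=[CH2:5]`. Its atom C2 carries a hydrogen and the oxygen of the ethoxy group, and a double bond joins C2 to the methylene end C5. The two alkene carbons pair with the two ends of the chain: C3 with C5, and O9 with C2. No bond is lost outright, and the remaining changes are changes of order. C3-C8 drops to a single bond. C1-O9 drops to a single bond. C5-C2 drops to a single bond. C8-C1 rises to a double bond. At the saddle point the reacting atoms form a ring of six atoms, and the transition state is exo. The product `CCO[C@@H:2]1[CH2:5][CH2:3][C:8](F)=[CH:1][O:9]1` holds a new six-membered ring of five carbons and one oxygen. In that ring, C2 bears the ring oxygen O9, the ethoxy group and a hydrogen, C3 and C5 are linked methylene groups, and fluorine stands on C8, at the one remaining double bond.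

Counted from the separated molecules: electronic energies, gas phase, geometries from B3LYP-D3(BJ)/def2-SVP throughout. At M06-2X/def2-TZVP this step's barrier is 19.7 kcal/mol, at ωB97M-V/def2-TZVP 20.5 kcal/mol: a move by +0.8 kcal/mol. For that change the class's median is +0.4 kcal/mol over 153 steps computed alike; eight of ten lie between 0.0 kcal/mol and +0.8 kcal/mol; this step lies at the upper edge of that span. Between M06-2X/def2-TZVP and ωB97M-V/def2-TZVP the class's median move is small, +0.4 kcal/mol: on a next step of this class computed alike it is the allowance that counts: 0.4 kcal/mol around the barrier at M06-2X/def2-TZVP with the median added, as in eight of ten or more of these steps. Tried on this step: 20.1 kcal/mol expected, 20.5 kcal/mol found at ωB97M-V/def2-TZVP: off by 0.4 kcal/mol, inside the allowance.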